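Which atoms lie in the ring where the bonds change? The drawing has to answer that: `c1csc([C:8]#[N+:6][O-:4])c1.C/[CH:9]=[CH:1]\CC#N>>C[C@@H:9]1[C:8](c2cccs2)=[N:6][O:4][C@@H:1]1CC#N`. At the saddle point the reacting atoms C8, N6, O4, C1 and C9 form a ring of five atoms.

What has to be known about each partner? On the left, C8 carries the sulfur ring and is triple-bonded to N6, which bears a formal plus charge, and O4 on N6 bears a formal minus charge. In the other molecule C9 carries a methyl group, C1 carries a methylene group with a cyano group on it, and the two carbons share a double bond. What must change? On the right, C8-C9 and O4-C1 are new bonds, C9-C1 drops to a single bond, and C8-N6 stands as a double bond.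

The step drawn here, read from left to right, is a 1,3-dipolar cycloaddition of a nitrile oxide to an alkene.

Before any energy, a sceptic asks on which structures it rests. The saddle point and the minima on both sides were optimised at B3LYP-D3(BJ)/def2-SVP, and each other level named below is a single point on those geometries. Unless the sentence names something else, read every energy as electronic energy at B3LYP-D3(BJ)/def2-SVP in the gas phase and every barrier as measured from the separated molecules. Two questions are open. What does going to another level do to the barrier of this one saddle point? And what does each level then give for the barrier itself?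

Begin with the level that changes the basis set alone. Set against B3LYP-D3(BJ)/def2-SVP, B3LYP-D3(BJ)/def2-TZVP//B3LYP-D3(BJ)/def2-SVP raises the barrier, counted from the separated molecules, by 2.6 kcal/mol; both barriers are in electronic energy in the gas phase. Two levels bring another functional, each with its own basis set. Set against B3LYP-D3(BJ)/def2-SVP, M06-2X/6-311+G(d,p)//B3LYP-D3(BJ)/def2-SVP raises the barrier, counted from the separated molecules, by 4.4 kcal/mol; both barriers are in electronic energy in the gas phase. With the other basis set, set against B3LYP-D3(BJ)/def2-SVP, M06-2X/def2-TZVP//B3LYP-D3(BJ)/def2-SVP raises the barrier, counted from the separated molecules, by 7.4 kcal/mol; both barriers are in electronic energy in the gas phase. One level remains, with a third functional. Set against B3LYP-D3(BJ)/def2-SVP, ωB97X-D/6-311+G(d,p)//B3LYP-D3(BJ)/def2-SVP raises the barrier, counted from the separated molecules, by 4.3 kcal/mol; both barriers are in electronic energy in the gas phase.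

With the shifts in hand, what are the barriers themselves? One set of structures, the saddle point and the minima on both sides as optimised at B3LYP-D3(BJ)/def2-SVP, gives a barrier in electronic energy above the separated molecules in the gas phase of 8.1 kcal/mol at B3LYP-D3(BJ)/def2-SVP, 10.7 kcal/mol at B3LYP-D3(BJ)/def2-TZVP, 12.5 kcal/mol at M06-2X/6-311+G(d,p), 15.5 kcal/mol at M06-2X/def2-TZVP and 12.4 kcal/mol at ωB97X-D/6-311+G(d,p).

A barrier leaves open what lies between the two sides of the step. What does each level put there? At the geometry's own level the calculation has a reaction energy of -44.9 kcal/mol in electronic energy between the separate, relaxed molecules of the two sides at B3LYP-D3(BJ)/def2-SVP in the gas phase. Beside it stands a reaction energy of -40.8 kcal/mol in electronic energy between the separate, relaxed molecules of the two sides at B3LYP-D3(BJ)/def2-TZVP//B3LYP-D3(BJ)/def2-SVP in the gas phase. Then comes a reaction energy of -51.9 kcal/mol in electronic energy between the separate, relaxed molecules of the two sides at M06-2X/6-311+G(d,p)//B3LYP-D3(BJ)/def2-SVP in the gas phase. Next comes a reaction energy of -48.9 kcal/mol in electronic energy between the separate, relaxed molecules of the two sides at M06-2X/def2-TZVP//B3LYP-D3(BJ)/def2-SVP in the gas phase. The remaining level brings a reaction energy of -49.8 kcal/mol in electronic energy between the separate, relaxed molecules of the two sides at ωB97X-D/6-311+G(d,p)//B3LYP-D3(BJ)/def2-SVP in the gas phase.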